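Which groups sit on and next to the atoms that change in `COC(=O)c1ccc([C@H:2]2[CH2:9][C:5](OC)=[N:8]2)cc1>>COC(=O)c1ccc(/[CH:2]=[N:8]/[C:5](OC)=[CH2:9])cc1`?

The step drawn here, read from left to right, is a four-electron ring opening of a 1-azetine.

C2 bears one hydrogen and an aryl group, a benzene ring with a methyl ester group at the para position. The whole benzene ring therefore lies between C2 and the ester group. C2 is also the one stereocentre of the reactant. C5 bears a methoxy group, bonded through its oxygen, and no hydrogen. C9 is a methylene group with two hydrogens and no further substituent. N8 carries no substituent at all.

How are these four atoms joined? The ring of the reactant has four members, and C2, C9, C5 and N8 stand in it in that order. C9 is the carbon between C2 and C5, so both of its ring bonds end at a substituted carbon. N8 closes the ring between C5 and C2. The only double bond of the ring is C5-N8, and the methoxy group stands on its carbon end.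

Which bonds change? C9-C2 breaks, and it is the one bond lost in this step. C9-C5 rises to a double bond. N8-C2 rises to a double bond. C5-N8 drops to a single bond. No bond to hydrogen changes, and the methoxy group, the benzene ring and the ester group keep their bonds as drawn.

What is new in the product, `[CH2:9]=[C:5](/[N:8]=[CH:2]/c1ccc(C(=O)OC)cc1)OC`? It is an open chain of C2, N8, C5 and C9, with a double bond at each end of that chain. C9 is now a terminal methylene group. The double bond at C2 is drawn with the aryl group and C5 on opposite sides, and C2 is no longer a stereocentre.

B3LYP-D3(BJ)/def2-SVP for energies, geometries and harmonic frequencies alike, an ideal gas at 298.15 K and 1 atm; in this class one molecule passes through the saddle point, and barriers count from the reactant at its lowest located minimum. From electronic to Gibbs free energy a barrier adds three changes: zero-point energy, thermal enthalpy, and entropy times minus the temperature. A correction of -1.5 kcal/mol leads from 29.0 kcal/mol in electronic energy to 27.5 kcal/mol in free energy. In the 329 reactions counted for this class the median correction is -1.6 kcal/mol, four in five from -2.4 kcal/mol to -1.1 kcal/mol; here it lies inside that range. A margin of 0.8 kcal/mol around the electronic barrier less 1.6 kcal/mol took in at least four in five of these reactions: keep it for a further reaction. Here: 27.4 kcal/mol with the median correction, 27.5 kcal/mol by the calculation: 0.1 kcal/mol apart, inside the margin.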